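The forecaster's first thought was that a thermal closure of a four-membered ring between two pi systems should be unable to run symmetrically. It reasoned that the single transition state should be strongly lopsided between the two new bonds. What the drawn structures show is plain enough: partner A is `N=[C:7]=[O:1]`, which bears O1 and C7, and partner B is `[CH:6]#[C:4]C`, which bears C4 and C6. C6-C7 forms and C4-O1 forms, so that a ring of four atoms closes. C4 carries the methyl group, C6 is the terminal carbon of the alkyne, and the nitrogen stays outside the ring as an exocyclic imine.

From polarity the forecaster argued that C7 between its nitrogen and oxygen neighbours should be the electrophilic site. It reasoned that C6 should be the attacking carbon, because the positive character would then fall on C4, where the methyl group could support it. The carbon-carbon contact was therefore expected to be the shorter of the two at the saddle point, and the carbon-oxygen contact was expected to remain markedly longer. The forecaster thought that the small ring of the product and a twisted approach should make the barrier high. It judged that one bond largely made beside one scarcely started should place the transition state midway along the path.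

Turning to the optimised saddle point, whose reacting atoms form a ring of four atoms, the geometry comes before anything else. The carbon-carbon contact appears as C6-C7 at 1.75 Å at the transition state. On that distance, the forecast of 1.95 Å for C6-C7 came out 0.20 Å too long. The second contact is found as C4-O1 at 2.14 Å. The forecast of 2.30 Å for C4-O1 came out 0.16 Å too long.

Lengths alone say nothing about how much bonding has developed, and for that a convention is needed: by bond order is meant the Wiberg bond order in the IAO basis, by charge the IAO charge, at B3LYP-D3(BJ)/def2-SVP. In these terms C6-C7 has covered 56% of the way to its product bond order at the transition state, and C4-O1 has covered 19% of the way to its product bond order. The calculation adds that on average the two forming bonds stand at 37% of their change in bond order. As to where the saddle point lies along the path, the blind forecast that the transition state would be central does not hold: the transition state is early.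

There remains the height of the climb. For what comes next, energies are given in electronic energy at ωB97M-V/def2-TZVP//B3LYP-D3(BJ)/def2-SVP in the gas phase, unless something else is named, and a barrier is counted from the complex of the two partners. The computed profile has a barrier in electronic energy above the complex of the two partners at ωB97M-V/def2-TZVP//B3LYP-D3(BJ)/def2-SVP in the gas phase that comes to 56.6 kcal/mol. Against this value, the blind forecast of 38.0 kcal/mol for the barrier in electronic energy above the complex of the two partners at ωB97M-V/def2-TZVP//B3LYP-D3(BJ)/def2-SVP in the gas phase came out 18.6 kcal/mol too low.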